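I start with what is drawn. The diene `C[C:8]([CH:7]=[CH2:5])=[CH2:4]` has four carbons in a row: C5, C7, C8, C4. C5 and C4 are the methylene ends. C8 carries a methyl group; C7 carries only hydrogen. The aldehyde `c1csc([CH:1]=[O:3])c1` has the carbonyl carbon C1 attached directly to a thiophene ring, next to the sulfur. O3 is the carbonyl oxygen.

Now the product, `C[C:8]1=[CH:7][CH2:5][C@H:1](c2cccs2)[O:3][CH2:4]1`. It holds a six-membered ring with one oxygen in it. I read the connections. C5 is joined to C1. C4 is joined to O3. So two bonds form: C5-C1 forms, and C4-O3 forms. The methylene end next to the methyl-bearing carbon goes to oxygen; the other end goes to the carbon that holds the thiophene. I follow the rest. C5-C7 drops to a single bond. C8-C4 drops to a single bond. C7-C8 rises to a double bond. C1-O3 drops to a single bond. C1 becomes a stereocentre.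

At the saddle point the reacting atoms form a ring of six atoms, and the arrangement is exo. All stationary points were optimised at B3LYP-D3(BJ)/def2-SVP; any other level is a single point on those structures.

How high is the barrier? I fix the convention before any energy: unless something else is named, an energy here is an electronic energy at B3LYP-D3(BJ)/def2-SVP in the gas phase, and a barrier is counted from the separated molecules. For this step the calculation finds a barrier of 24.0 kcal/mol in electronic energy above the separated molecules at B3LYP-D3(BJ)/def2-SVP in the gas phase. The other side of the step comes with a -22.0 kcal/mol reaction energy in electronic energy between the separate, relaxed molecules of the two sides at B3LYP-D3(BJ)/def2-SVP in the gas phase.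

What do the other levels say of the same step? I take them name by name. I begin with the pair that shares a functional name. One of them yields a barrier of 26.2 kcal/mol in electronic energy above the separated molecules at M06-2X/6-31G(d)//B3LYP-D3(BJ)/def2-SVP in the gas phase. Against the geometry's own level, going from B3LYP-D3(BJ)/def2-SVP to M06-2X/6-31G(d)//B3LYP-D3(BJ)/def2-SVP, in electronic energy in the gas phase, raises the barrier, counted from the separated molecules, by 2.2 kcal/mol. Its reaction energy is a -28.7 kcal/mol reaction energy in electronic energy between the separate, relaxed molecules of the two sides at M06-2X/6-31G(d)//B3LYP-D3(BJ)/def2-SVP in the gas phase.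

Next, its partner with the other basis set. Here I get a barrier of 28.3 kcal/mol in electronic energy above the separated molecules at M06-2X/6-311+G(d,p)//B3LYP-D3(BJ)/def2-SVP in the gas phase. As for the shift, going from B3LYP-D3(BJ)/def2-SVP to M06-2X/6-311+G(d,p)//B3LYP-D3(BJ)/def2-SVP, in electronic energy in the gas phase, raises the barrier, counted from the separated molecules, by 4.2 kcal/mol. Alongside it stands a -24.6 kcal/mol reaction energy in electronic energy between the separate, relaxed molecules of the two sides at M06-2X/6-311+G(d,p)//B3LYP-D3(BJ)/def2-SVP in the gas phase.

Then the two levels that share a basis set. One returns a barrier of 24.9 kcal/mol in electronic energy above the separated molecules at PBE0-D3(BJ)/def2-TZVP//B3LYP-D3(BJ)/def2-SVP in the gas phase. Set beside the starting level, going from B3LYP-D3(BJ)/def2-SVP to PBE0-D3(BJ)/def2-TZVP//B3LYP-D3(BJ)/def2-SVP, in electronic energy in the gas phase, moves the barrier, counted from the separated molecules, by 0.9 kcal/mol, which counts as about the same. The step comes out with a -25.3 kcal/mol reaction energy in electronic energy between the separate, relaxed molecules of the two sides at PBE0-D3(BJ)/def2-TZVP//B3LYP-D3(BJ)/def2-SVP in the gas phase.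

One level remains. It has a barrier of 31.7 kcal/mol in electronic energy above the separated molecules at ωB97X-D/def2-TZVP//B3LYP-D3(BJ)/def2-SVP in the gas phase. For the reaction energy I note a -21.4 kcal/mol reaction energy in electronic energy between the separate, relaxed molecules of the two sides at ωB97X-D/def2-TZVP//B3LYP-D3(BJ)/def2-SVP in the gas phase. And the shift: going from B3LYP-D3(BJ)/def2-SVP to ωB97X-D/def2-TZVP//B3LYP-D3(BJ)/def2-SVP, in electronic energy in the gas phase, raises the barrier, counted from the separated molecules, by 7.7 kcal/mol.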